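How high is the barrier of the step drawn below?

`CC1(C)CCC[C@@]2([C@@H:9](C/C=C(/C=O)C)[C@@:3]([O:7][C:5](C)=[O:2])(C)[C@H](C[C@H]21)O)C>>[OH:2][C:5](=[O:7])C.[C@H]1([C:3](=[C:9](C/C=C(\C)C=O)[C@]2(CCCC(C)(C)[C@@H]2C1)C)C)O`

Read left to right, the step is a loss of acetic acid from an acetate.

Which bonds have to change? O7-C3 breaks, C9-H9 breaks and O2-H9 forms. H9 sits on C9 in the reactant and on O2, the carbonyl oxygen of the acetate, in acetic acid. C3-C9 rises to a double bond. C5-O2 falls to a single bond and C5-O7 turns into a double bond: in acetic acid O2 carries the hydrogen and O7 is the carbonyl oxygen.

Which groups stand on the reacting carbons? C3 carries a methyl group and O7, and it is joined to the ring carbon with the hydroxyl group. C9 carries H9 and the side chain with the aldehyde group. C3 and C9 are neighbours in the same ring.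

How long are the three bonds on the two sides of the step? The computation shows O7-C3 measuring 1.47 Å at the path's reactant end and C9-H9 at 1.09 Å at the start of the path. Acetic acid has O2-H9 measuring 0.98 Å at the product end of the path.

Which distances mark the saddle point? The optimised structure has an O2-H9 separation of 1.50 Å and O7-C3 at 2.19 Å and C9-H9 at 1.23 Å at the saddle.

How far has each of these bonds changed there? GFN2-xTB provided the bond orders, of Wiberg's kind. The calculation yields an O2-H9 bond order of 0.23 in the transition structure, an O7-C3 bond order of 0.21 and a C9-H9 bond order of 0.54.

What of the two bonds between C5 and the oxygens? The computed structure has a C5-O2 bond order of 1.43 and a C5-O7 bond order of 1.49. And the ring bond between the two reacting carbons? Here the structure shows a C3-C9 bond order of 1.31.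

What, then, is the height? Barriers count from the minimum on the reactant side, in gas-phase free energy (Grimme's treatment of low modes, 1 atm and 298 K). Energies and geometries come from a neural network potential, OrbMol v2. The potential stands in for ωB97M-V with def2-TZVPD. A small network taught on like steps at the potential's target DFT level adjusted the electronic energies and left the geometries unchanged. The reactant faces a 33.4 kcal/mol barrier. A single initial conformer lies behind the barrier.

And how do the products compare with the reactant? The calculation puts the step at an energy change of -4.2 kcal/mol from the first minimum to the last, where the products lie together as one complex. The thermal terms were taken from the uncorrected potential.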